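`C[S@@:6](=[O:8])[CH2:3][CH2:7]C=O>>C[S:6][OH:8].O=C[CH:7]=[CH2:3]`

`COC[CH2:7][CH2:3][S@:6](C)=[O:8]>>COC[CH:7]=[CH2:3].C[S:6][OH:8]`

The two reactions shown share their class: either one, taken from left to right as drawn, is a sulfoxide syn elimination.

Both reactions have one molecule on the left-hand side and two on the right-hand side, and the reacting atoms are the same. On the left of each stands a methyl sulfoxide: S6 carries O8, and the chain runs from S6 through C3 to C7, which holds H7. On the right stand a small sulfur molecule, the same in both, and an alkene. The right-hand side has the new bond H7-O8, C7-C3 rises to a double bond, and S6-O8 drops to a single bond. H7-C7 and C3-S6 are gone. The one group that is changed sits directly on C7, an atom whose bonds change, on both sides. In the formyl member it is a formyl group, bound through its carbonyl carbon. In the methoxymethyl member it is a methoxymethyl group, bound through its methylene carbon. On the right-hand side, that group stands on an end of the new double bond.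

One definition serves both members: right-hand side less left-hand side, taken between the separate, relaxed molecules of the two sides; neither the level nor the medium changes: each number is a reaction energy at B3LYP-D3(BJ)/def2-SVP in the gas phase; a difference of 1.0 kcal/mol or less is too close to call; above that, the lower reaction energy is the more negative or less positive one; the same structures, optimised at B3LYP-D3(BJ)/def2-SVP, are used for both kinds of energy, and the harmonic frequencies come from that level; in the free energies the temperature is 298.15 K and each molecule is an ideal gas at 1 atm; both reactions split one molecule into two; the entropy gained with the new free motion enters only the free energy, with a minus sign.

The formyl member's reaction energy in electronic energy amounts to 11.4 kcal/mol, the methoxymethyl member's to 14.0 kcal/mol; the difference comes to 2.6 kcal/mol, and the lower value belongs to the formyl member.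

In free energy the formyl member shows a reaction energy of -3.1 kcal/mol, the methoxymethyl member one of -1.0 kcal/mol, so that the formyl member lies 2.1 kcal/mol lower.

The difference, the methoxymethyl member's reaction energy less the formyl member's, is itself a reaction energy: that of a formal exchange, the methoxymethyl member's reaction run forwards and the formyl member's run backwards.

From electronic energy to free energy, -14.5 kcal/mol is the shift of the formyl member's reaction energy and -15.0 kcal/mol that of the methoxymethyl member's; the difference between the two changes by 0.5 kcal/mol, from +2.6 kcal/mol to +2.1 kcal/mol.

Within the class (74 counted pairs from 69 reactions), the median sizes are 15.5 kcal/mol for the shift of a reaction energy and 0.8 kcal/mol for the change of a difference; in eight pairs out of ten the change stays at 1.5 kcal/mol or less; a lower member can be named in electronic energy in 47 pairs: in free energy the same member is lower in 40, the other in none, and the call is too close in 7; that count includes this pair.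

For a pair of the class that was not counted, the difference in electronic energy is kept as the estimate in free energy, with 1.5 kcal/mol either way covering eight cases out of ten; the ranking is kept in 40 of 47 ranked pairs; one reaction energy alone shifts by 15.5 kcal/mol in the median, at least double the 0.8 kcal/mol of a difference; agreement between the two settings is counted; the accuracy of the harmonic treatment is a separate matter.

The rule, applied to this pair, misses by 0.5 kcal/mol, within the 1.5 kcal/mol allowed; the formyl member stays the lower member, in electronic energy and in free energy.

How often such an estimate holds was counted on some computed cases of the class; for further cases it may hold less often.

B3LYP-D3(BJ)/def2-SVP puts the electronic reaction energies too low: on the same geometries ωB97M-V/def2-TZVP gives +17.4 kcal/mol for the formyl member and +21.0 kcal/mol for the methoxymethyl member. In free energy that makes +2.9 kcal/mol for the formyl member and +6.0 kcal/mol for the methoxymethyl member, which is uphill, not downhill.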